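Amino, methyl and hydroxyl groups sit on the reacting carbons of `[H]/[N:5]=[C:8](/C)N.N/[CH:1]=[CH:9]\O>>C[C:8]1(N)[NH:5][CH:1](N)[CH:9]1O`. A carbon-carbon bond forms, a carbon-nitrogen bond forms, a carbon-carbon double bond becomes a single bond and a carbon-nitrogen double bond becomes a single bond: this step and the other members of its class, steps that start from two molecules, taken from a public data set and computed anew, share this pattern of bonds. The sorting looks at the changing bonds and at which of them share an atom, at nothing beyond in the molecules; the members hold up to 10 non-hydrogen atoms. One molecule is acetamidine: C8 carries a methyl group and an amino group and is double-bonded to N5, which carries one hydrogen. The other is a two-carbon alkene with a different group at each end of its double bond: C1 carries an amino group and one hydrogen, and C9 carries a hydroxyl group and one hydrogen. Two new bonds join the molecules. C8-C9 forms between the amidine carbon and the carbon with the hydroxyl group. N5-C1 forms between the doubly bonded nitrogen and the carbon with the amino group. C9-C1 drops to a single bond, and C8-N5 drops to a single bond. At the saddle point, the reacting atoms C8, N5, C1 and C9 form a ring of four atoms. New in the product is a saturated four-membered ring with one nitrogen in it: C8 is a ring carbon holding the methyl and amino groups, C1 and C9 are neighbouring ring carbons holding an amino group and a hydroxyl group, and N5 is a ring nitrogen with its hydrogen. The geometries come from B3LYP-D3(BJ)/def2-SVP; the barriers, electronic energies in the gas phase, count from the separated molecules. 51.9 kcal/mol at B3LYP/def2-SVP, 44.9 kcal/mol at B3LYP-D3(BJ)/def2-SVP: this step's barrier moves by -7.0 kcal/mol between the two. Of its class 85 steps are computed alike: for them that move has a median of -7.2 kcal/mol, and eight of ten lie between -8.4 kcal/mol and -5.9 kcal/mol: this step lies inside that span. What carries over to a next step computed alike is the barrier at B3LYP/def2-SVP plus the class's median, with an allowance of 1.3 kcal/mol, as an estimate of the barrier at B3LYP-D3(BJ)/def2-SVP: it held in eight of ten or more of these steps. If nothing is added, this step's barrier at B3LYP/def2-SVP is 7.0 kcal/mol off the one at B3LYP-D3(BJ)/def2-SVP; with the median added the sum reads 44.7 kcal/mol and misses by 0.2 kcal/mol: within the allowance. This step is itself among the 85 steps counted.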